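The bonds to be made and broken can be read from the drawn reaction, `Fc1ccc([C:6]#[N+:10][CH-:9][C:4]2=[C:7]([CH3:5])CCC2)cc1>>Fc1ccc(/[CH:6]=[N:10]/[CH:9]=[C:4]2/CCC[C:7]2=[CH2:5])cc1`: H5-C6 forms and H5-C5 breaks. H5 starts on the methyl carbon C5 and ends on C6, the carbon that carries the fluorinated aryl ring.

As drawn, from left to right, this step is a [1,6] shift of hydrogen from a methyl group, cis to the dipole on the far carbon of the vinyl group, to the nitrile carbon of a C-vinyl nitrile ylide, giving a 2-azatriene.

What else has to change for this one hydrogen to move? In the reactant, C9 bears the negative formal charge and N10 the positive one. C9 is joined to C4, and C5 stands on C7, which is doubly bonded to C4. On the product side, C5-C7 rises to a double bond. C4-C9 rises to a double bond as well. C7-C4 drops to a single bond, and C6-N10 drops from a triple to a double bond. The product carries no formal charges.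

What stays as it is? The carbocycle has five ring atoms on both sides of the arrow, and its three methylene groups are untouched. The aryl ring and its fluorine also stand unchanged in the two structures.

How high does the path climb between these two structures? Is that height one number or several, and which of them is meant by the word barrier?

Every energy needs its convention stated: here the level is ωB97M-V/def2-TZVP//B3LYP-D3(BJ)/def2-SVP in the gas phase, energies are told in electronic energy and a barrier is measured from the reactant at its lowest located minimum, save where something else is named. This step has a barrier that comes to 18.1 kcal/mol above the reactant at its lowest located minimum, in electronic energy at ωB97M-V/def2-TZVP//B3LYP-D3(BJ)/def2-SVP in the gas phase.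

Does that number stay the same when the geometries are kept and only the method for the energy is exchanged? With the saddle point and the minima on both sides kept as optimised at B3LYP-D3(BJ)/def2-SVP, the barrier in electronic energy above the reactant at its lowest located minimum in the gas phase comes to 14.7 kcal/mol at B3LYP-D3(BJ)/def2-SVP, 16.3 kcal/mol at B3LYP-D3(BJ)/def2-TZVP, 18.5 kcal/mol at M06-2X/6-311+G(d,p), 19.1 kcal/mol at M06-2X/def2-TZVP and 18.1 kcal/mol at ωB97M-V/def2-TZVP.

How far does each of the other methods stand from the one that produced the geometries? Taken one at a time, with B3LYP-D3(BJ)/def2-SVP as the reference, B3LYP-D3(BJ)/def2-TZVP//B3LYP-D3(BJ)/def2-SVP gives a barrier, counted from the reactant at its lowest located minimum, that is 1.6 kcal/mol higher, in electronic energy in the gas phase. Then, with B3LYP-D3(BJ)/def2-SVP as the reference, M06-2X/6-311+G(d,p)//B3LYP-D3(BJ)/def2-SVP gives a barrier, counted from the reactant at its lowest located minimum, that is 3.8 kcal/mol higher, in electronic energy in the gas phase. And then with B3LYP-D3(BJ)/def2-SVP as the reference, M06-2X/def2-TZVP//B3LYP-D3(BJ)/def2-SVP gives a barrier, counted from the reactant at its lowest located minimum, that is 4.4 kcal/mol higher, in electronic energy in the gas phase.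

Where does the step lead once the saddle point is passed? The step has a -23.3 kcal/mol reaction energy between the minima at the two ends of the path, in electronic energy at ωB97M-V/def2-TZVP//B3LYP-D3(BJ)/def2-SVP in the gas phase. The same minima give a -18.1 kcal/mol reaction energy between the minima at the two ends of the path, in electronic energy at B3LYP-D3(BJ)/def2-SVP in the gas phase.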